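`COCc1cccc([C:1]2=[CH:7][C:3](=[O:9])[C:2](=[O:6])[O:10]2)c1`

What sits around the atoms that will change? The reactant is built on a five-membered ring with one oxygen in it. C2 carries the exocyclic oxygen O6 and is bonded to the ring oxygen O10 on one side and to C3 on the other. C3 carries another exocyclic oxygen, O9, and is joined to C7, a ring carbon with one hydrogen. C1 stands between C7 and O10, is double-bonded to C7, and bears the benzene ring with its methoxymethyl group in the meta position.

What does the step do to this ring? As drawn, it reads `COCc1cccc([C:1]2=[CH:7][C:3](=[O:9])[C:2](=[O:6])[O:10]2)c1>>COCc1cccc([C:1]([CH:7]=[C:3]=[O:9])=[O:10])c1.[C-:2]#[O+:6]`.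

As drawn, from left to right, this step is a loss of carbon monoxide from a furan-2,3-dione to an alpha-oxoketene.

Two bonds break, O10-C2 and C2-C3, and C2 leaves with O6. O10-C1 rises to a double bond. C3-C7 rises to a double bond, C2-O6 rises to a triple bond, and C7-C1 drops to a single bond.

What should all this cost? The forecaster reasoned that a bond between two carbonyl carbons would be weak. The forecaster pictured a barrier that gentle heating would overcome. The forecaster reasoned that the step would gain a strong triple bond and a conjugated ketene while losing two sigma bonds. It was expected to be uphill in electronic energy.

How high is the climb, then? Barriers are counted from the reactant at its lowest located minimum; unless something else is named they are given in electronic energy, in the gas phase, at ωB97M-V/def2-TZVP//B3LYP-D3(BJ)/def2-SVP. The calculation arrives at a barrier of 28.3 kcal/mol in electronic energy above the reactant at its lowest located minimum at ωB97M-V/def2-TZVP//B3LYP-D3(BJ)/def2-SVP in the gas phase. The blind forecast of 29.0 kcal/mol for the barrier in electronic energy above the reactant at its lowest located minimum at ωB97M-V/def2-TZVP//B3LYP-D3(BJ)/def2-SVP in the gas phase lies 0.7 kcal/mol over the calculated value and counts as a hit.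

From where can the count start? A single molecule enters the step. The path itself offers a second starting point, which yields a barrier of 28.3 kcal/mol in electronic energy above the minimum at the reactant end of the path at ωB97M-V/def2-TZVP//B3LYP-D3(BJ)/def2-SVP in the gas phase.

What do other levels make of the same saddle point? The barrier in electronic energy above the reactant at its lowest located minimum in the gas phase, always with the saddle point and the minima on both sides as optimised at B3LYP-D3(BJ)/def2-SVP, comes to 28.6 kcal/mol at B3LYP-D3(BJ)/def2-SVP, 28.5 kcal/mol at M06-2X/6-311+G(d,p), 30.3 kcal/mol at ωB97X-D/def2-TZVP and 28.3 kcal/mol at ωB97M-V/def2-TZVP. The shifts against the geometry's own level come next. In electronic energy in the gas phase, the change from B3LYP-D3(BJ)/def2-SVP to M06-2X/6-311+G(d,p)//B3LYP-D3(BJ)/def2-SVP moves the barrier, counted from the reactant at its lowest located minimum, by 0.1 kcal/mol, which counts as about the same. In electronic energy in the gas phase, the change from B3LYP-D3(BJ)/def2-SVP to ωB97X-D/def2-TZVP//B3LYP-D3(BJ)/def2-SVP raises the barrier, counted from the reactant at its lowest located minimum, by 1.7 kcal/mol.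

What does a surrounding continuum do to the climb? Going from the gas phase to a conductor-like polarizable continuum model of toluene at B3LYP-D3(BJ)/def2-SVP, in electronic energy, raises the barrier, counted from the reactant at its lowest located minimum, by 1.9 kcal/mol, and going from the gas phase to the SMD (solvation model based on density) continuum model of toluene at B3LYP-D3(BJ)/def2-SVP, in electronic energy, raises the barrier, counted from the reactant at its lowest located minimum, by 3.1 kcal/mol. Next, going from the gas phase to a conductor-like polarizable continuum model of acetonitrile at B3LYP-D3(BJ)/def2-SVP, in electronic energy, raises the barrier, counted from the reactant at its lowest located minimum, by 3.5 kcal/mol, and going from the gas phase to the SMD (solvation model based on density) continuum model of acetonitrile at B3LYP-D3(BJ)/def2-SVP, in electronic energy, raises the barrier, counted from the reactant at its lowest located minimum, by 4.8 kcal/mol.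

Where does the step lead? The path ends with a reaction energy in electronic energy between the minima at the two ends of the path at B3LYP-D3(BJ)/def2-SVP in the gas phase that comes to 19.3 kcal/mol. Beside it stands a reaction energy in electronic energy between the minima at the two ends of the path at ωB97M-V/def2-TZVP//B3LYP-D3(BJ)/def2-SVP in the gas phase that comes to 12.4 kcal/mol. The separated products give a reaction energy in electronic energy between the separate, relaxed molecules of the two sides at ωB97M-V/def2-TZVP//B3LYP-D3(BJ)/def2-SVP in the gas phase that comes to 14.5 kcal/mol. The blind forecast of 7.0 kcal/mol for the reaction energy in electronic energy between the separate, relaxed molecules of the two sides at ωB97M-V/def2-TZVP//B3LYP-D3(BJ)/def2-SVP in the gas phase lies 7.5 kcal/mol under the calculated value.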